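`C/[C:1](C1OCCO1)=[S+:2]\[O-:7].FC(F)(F)[C:5]#[CH:9]`

The ring where the bonds change has five atoms: C1, S2 and O7 from the one molecule, C5 and C9 from the other. Notes to self, the whole reaction as drawn: `C/[C:1](C1OCCO1)=[S+:2]\[O-:7].FC(F)(F)[C:5]#[CH:9]>>C[C@@:1]1(C2OCCO2)[S:2][O:7][CH:9]=[C:5]1C(F)(F)F`.

The three-atom partner is the sulfine `C/[C:1](C1OCCO1)=[S+:2]\[O-:7]`. C1 is its carbon end and S2 its central atom, with the formal plus charge; O7 sits on S2 and has the formal minus charge. C1 is double-bonded to S2 and also holds two groups: a methyl group and a dioxolane ring. That ring has five members, two oxygens and three carbons, and it is attached through the carbon between its two oxygens.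

The two-atom partner is the terminal alkyne `FC(F)(F)[C:5]#[CH:9]`. C5 carries the trifluoromethyl group and C9 carries the hydrogen.

At the reacting atoms: C1-C5 forms, joining the carbon end of the sulfine to the substituted alkyne carbon, and O7-C9 forms, joining the oxygen end to the terminal alkyne carbon. C1-S2 drops to a single bond. The triple bond C5-C9 becomes a double bond. Sulfur and oxygen are joined by a single line on both sides of the arrow, and the drawn product carries no formal charges.

The product is `C[C@@:1]1(C2OCCO2)[S:2][O:7][CH:9]=[C:5]1C(F)(F)F`, with a new ring running C1, S2, O7, C9, C5 and back to C1. Now C1 has four singly bonded neighbours: S2, C5, the methyl group and the dioxolane ring, so both of its groups stay there, and it is drawn as a stereocentre. C5 still carries the trifluoromethyl group and is double-bonded to C9. C9 still carries its hydrogen and is now bonded to O7.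

33 reactions that we have computed ourselves make up a card of this reaction's class: each, as drawn, a 1,3-dipolar cycloaddition of a sulfine (a thiocarbonyl oxide) to an alkyne, each with a path that joins its two ends; all of them are computed here along the path that bonds the substituted carbon of the alkyne to the carbon end of the dipole, and vary in the group trans to the oxygen on the thiocarbonyl S-oxide's methyl-bearing carbon and in the group on the triple bond. The level is ωB97M-V/def2-TZVP//B3LYP-D3(BJ)/def2-SVP in the gas phase, the energies are electronic, and a barrier counts from the separated molecules. Eight of ten barriers of the card lie between 17.0 kcal/mol and 23.7 kcal/mol; the median is 19.5 kcal/mol. The card's test on itself: each member is left out in turn and given the median of the others; the mean absolute error is 1.9 kcal/mol, and 64% of the estimates lie within two kcal/mol. Left out in its turn, this reaction is given 19.5 kcal/mol. The calculation gives a barrier of 19.8 kcal/mol. Against the card's middle eight tenths this barrier lies inside the span. The estimate is 0.3 kcal/mol too low; this miss is smaller than the card's mean error, 1.9 kcal/mol. At the saddle point, C1-C5 measures 2.32 Å to 2.54 Å in eight of ten of the card's reactions, 2.42 Å by the card's estimate and 2.36 Å in the calculation; O7-C9 measures 1.90 Å to 2.04 Å in eight of ten of the card's reactions, 1.97 Å by the card's estimate and 2.01 Å in the calculation. By how far its bonds have changed, this is an early transition state.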